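Two bonds have to be made in `Cl[c:7]1o[cH:1][cH:8][cH:2]1.N#Cc1cccc([CH:3]=[O:9])c1>>N#Cc1cccc([C@H:3]2[C@H:1]3O[C@:7](Cl)([CH:2]=[CH:8]3)[O:9]2)c1`: C1-C3 and C7-O9. None of the drawn bonds breaks. C7 is the furan carbon that carries the chlorine, and C1 is the other carbon next to the ring oxygen. C3 and O9 are the carbon and oxygen of the aldehyde group, on the benzene ring that also carries the cyano group. C3-O9 drops to a single bond. C2-C7 and C1-C8 each drop to a single bond, and C8-C2 rises to a double bond. The product is a bridged bicycle: C1 and C7 are the bridgeheads, the old ring oxygen is one bridge, C2 and C8 are another, and C3 and O9 are the remaining one. The chlorine stays on C7, and the aryl group ends up on C3.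

The step drawn here, read from left to right, is a hetero-Diels-Alder reaction of a diene with a heterodienophile.

The saddle point and the minima on both sides were optimised at B3LYP-D3(BJ)/def2-SVP, and every other level here is a single point on those geometries. At that saddle point the reacting atoms form a ring of six atoms, and its shape is exo. Before I plan around a step like this, I have three questions. How much does the barrier depend on the level used? How high is it? And what is the energy difference between the two ends of the step?

What follows is electronic energy at B3LYP-D3(BJ)/def2-SVP in the gas phase, with each barrier counted from the separated molecules, wherever nothing else is named.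

Take the change of level one level at a time. From B3LYP-D3(BJ)/def2-SVP to M06-2X/6-311+G(d,p)//B3LYP-D3(BJ)/def2-SVP the barrier, counted from the separated molecules, moves by 0.4 kcal/mol: the two values count as about the same; both barriers are in electronic energy in the gas phase. Now the remaining level in the set. From B3LYP-D3(BJ)/def2-SVP to ωB97X-D/6-311+G(d,p)//B3LYP-D3(BJ)/def2-SVP the barrier, counted from the separated molecules, rises by 2.3 kcal/mol; both barriers are in electronic energy in the gas phase.

So how high is the climb itself? Keeping the structures of the saddle point and of the minima on both sides as B3LYP-D3(BJ)/def2-SVP gave them, the barrier in electronic energy above the separated molecules in the gas phase is 22.3 kcal/mol at B3LYP-D3(BJ)/def2-SVP, 22.7 kcal/mol at M06-2X/6-311+G(d,p) and 24.6 kcal/mol at ωB97X-D/6-311+G(d,p).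

That leaves the two ends of the path, the separate starting molecules and the bridged product. The calculation has a reaction energy of 6.1 kcal/mol between the separate, relaxed molecules of the two sides, in electronic energy at B3LYP-D3(BJ)/def2-SVP in the gas phase. For the same two ends, the next level has a reaction energy of 0.9 kcal/mol between the separate, relaxed molecules of the two sides, in electronic energy at M06-2X/6-311+G(d,p)//B3LYP-D3(BJ)/def2-SVP in the gas phase. The remaining level has a reaction energy of 3.2 kcal/mol between the separate, relaxed molecules of the two sides, in electronic energy at ωB97X-D/6-311+G(d,p)//B3LYP-D3(BJ)/def2-SVP in the gas phase.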